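The isobutyl member: `CC(C)C/[CH:6]=[CH:8]/[CH2:3][SiH:4](C)C>>CC(C)C[C@H:6]([CH:8]=[CH2:3])[SiH:4](C)C`

The 3-cyanophenyl member: `C[SiH:4](C)[CH2:3]/[CH:8]=[CH:6]/c1cccc(C#N)c1>>C[SiH:4](C)[C@@H:6](c1cccc(C#N)c1)[CH:8]=[CH2:3]`

One class holds both reactions shown: taken from left to right as drawn, either one is a 1,3-silyl shift of an allylsilane.

Only one thing differs between the two: the group on C6, isobutyl in the isobutyl member, 3-cyanophenyl in the 3-cyanophenyl member. On the left-hand side of both reactions stands an allylsilane: Si4 carries a hydrogen and two methyl groups and is bonded to the methylene carbon C3, C3 is bonded to C8, and C8 and C6 share a trans double bond. On the right-hand side stands the isomer with Si4 on C6, so C6 bears Si4, its group, a hydrogen and C8, and C3 is the methylene end of a vinyl group. Bond changes, the same for both: Si4-C6 forms and Si4-C3 breaks; C8-C6 drops to a single bond and C3-C8 rises to a double bond. The varied group sits directly on C6 on both sides, so on an atom whose bonds change. In the isobutyl member it is joined through its methylene carbon, in the 3-cyanophenyl member through a ring carbon, with the cyano group further off, meta to that ring carbon.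

Structures are not part of the comparison: reactants and products are those of B3LYP-D3(BJ)/def2-SVP, and so are the harmonic frequencies; neither the level nor the medium changes: each number is a reaction energy at B3LYP-D3(BJ)/def2-SVP in the gas phase; both reaction energies are defined alike: the difference between the reactant and the product, each at its lowest located minimum, with the left-hand side subtracted; which member has the lower, that is the more negative, reaction energy is said only for differences above 1.0 kcal/mol; the conditions behind a free energy are an ideal gas at 1 atm for each molecule, and 298.15 K.

In electronic energy the isobutyl member shows a reaction energy of 3.2 kcal/mol, the 3-cyanophenyl member one of 5.4 kcal/mol; the two differ by 2.2 kcal/mol, with the isobutyl member the lower.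

In free energy the reaction energy of the isobutyl member is 4.1 kcal/mol and that of the 3-cyanophenyl member 5.8 kcal/mol; the isobutyl member's reaction energy is the lower of the two, by 1.7 kcal/mol.

The difference, the 3-cyanophenyl member's reaction energy less the isobutyl member's, is itself a reaction energy: that of a formal exchange, the 3-cyanophenyl member's reaction run forwards and the isobutyl member's run backwards.

As the kind of energy changes, the isobutyl member's reaction energy shifts by +0.9 kcal/mol, the 3-cyanophenyl member's by +0.4 kcal/mol; the difference was +2.2 kcal/mol and becomes +1.7 kcal/mol: a change of 0.5 kcal/mol.

In this class, where 241 pairs of 183 reactions are counted, 0.4 kcal/mol is the median size of a difference's change, 0.4 kcal/mol that of a reaction energy's shift; in eight pairs out of ten the change is 0.9 kcal/mol or less; a lower member can be named in electronic energy in 133 pairs: in free energy the same member is lower in 111, the other in none, and the call is too close in 22; this pair was itself counted.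

Given a further pair from this class, the difference in electronic energy is kept as the estimate in free energy, with 0.9 kcal/mol either way covering eight cases out of ten; the ranking is kept in 111 of 133 ranked pairs; in this class one reaction energy alone shifts no more than a difference changes: 0.4 kcal/mol against 0.4 kcal/mol in the median; the accuracy of the harmonic treatment is not what these counts test.

For this pair the rule is off by 0.5 kcal/mol, a miss within the 0.9 kcal/mol that covers eight pairs in ten; and the isobutyl member keeps the lower reaction energy from electronic energy to free energy.

How often such an estimate holds was counted on some computed cases of the class; for further cases it may hold less often.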